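I start from the drawing: `COC(=O)C[C:3]1=[C:9](Cl)[CH2:8][C:2](=[O:6])[CH2:7]1>>COC(=O)C[C:3]([C:9](Cl)=[CH2:8])=[CH2:7].[C-:2]#[O+:6]`. The ring has five atoms. C2 carries O6 as a ketone. C7 and C8 are the methylene groups on either side of it. C9 carries the chlorine. C3 carries the side chain, a methylene group leading to a methyl ester. C3 and C9 share the ring double bond.

As drawn, from left to right, this step is a cheletropic loss of carbon monoxide from a cyclic ketone to a diene.

Now the bonds. C7-C2 and C8-C2 break. C2 leaves with O6 as carbon monoxide. C8-C9 rises to a double bond, and so does C3-C7. C9-C3 drops to a single bond.

What would a forecaster make of this? The forecaster reasoned that two strong carbon-carbon sigma bonds would have to be largely broken before the diene conjugation and the carbon monoxide bond paid anything back. It expected the chlorine on C9 to help the developing double bond slightly. The forecaster thought the ester side chain a spectator. It judged that neither group would change the barrier of an unsubstituted ring by much. For the overall energy, the forecaster reasoned that breaking two carbon-carbon bonds would cost more than the two new pi bonds and the extra bond order in carbon monoxide would repay. It expected the gain of conjugation to compensate only in part.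

Now I need a convention: barriers are counted from the reactant at its lowest located minimum; unless something else is named they are given in electronic energy, in the gas phase, at ωB97M-V/def2-TZVP//B3LYP-D3(BJ)/def2-SVP. I begin with the bare climb. The calculation gives a 58.2 kcal/mol barrier in electronic energy above the reactant at its lowest located minimum at ωB97M-V/def2-TZVP//B3LYP-D3(BJ)/def2-SVP in the gas phase. The blind forecast of 49.0 kcal/mol for the barrier in electronic energy above the reactant at its lowest located minimum at ωB97M-V/def2-TZVP//B3LYP-D3(BJ)/def2-SVP in the gas phase lies 9.2 kcal/mol under the calculated value.

I go up the ladder one kind at a time. First I write down a 56.0 kcal/mol barrier in electronic energy with zero-point energy above the reactant at its lowest located minimum at ωB97M-V/def2-TZVP//B3LYP-D3(BJ)/def2-SVP in the gas phase.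

The enthalpy of activation is the enthalpy of the transition state minus that of the reactant, which means the electronic energy difference plus the zero-point and thermal terms. For this step I note a 56.3 kcal/mol barrier in enthalpy above the reactant at its lowest located minimum at ωB97M-V/def2-TZVP//B3LYP-D3(BJ)/def2-SVP in the gas phase.

Now free energy, with every vibration harmonic. I have a 56.2 kcal/mol barrier in free energy (harmonic, 1 atm) above the reactant at its lowest located minimum at ωB97M-V/def2-TZVP//B3LYP-D3(BJ)/def2-SVP in the gas phase. I switch the standard state. That leaves a 56.2 kcal/mol barrier in free energy (harmonic, 1 M) above the reactant at its lowest located minimum at ωB97M-V/def2-TZVP//B3LYP-D3(BJ)/def2-SVP in the gas phase.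

Next, the low modes. I go back to the first standard state and record a 56.1 kcal/mol barrier in free energy (low modes after Grimme, 1 atm) above the reactant at its lowest located minimum at ωB97M-V/def2-TZVP//B3LYP-D3(BJ)/def2-SVP in the gas phase. One switch of standard state remains, and it brings a 56.1 kcal/mol barrier in free energy (low modes after Grimme, 1 M) above the reactant at its lowest located minimum at ωB97M-V/def2-TZVP//B3LYP-D3(BJ)/def2-SVP in the gas phase.

Where does the step lead? I take the two ends of the path. The calculation puts them at a reaction energy of 26.0 kcal/mol in electronic energy between the minima at the two ends of the path at ωB97M-V/def2-TZVP//B3LYP-D3(BJ)/def2-SVP in the gas phase. The geometry's own method has a reaction energy of 29.9 kcal/mol in electronic energy between the minima at the two ends of the path at B3LYP-D3(BJ)/def2-SVP in the gas phase. My last figure is a reaction energy of 27.1 kcal/mol in electronic energy between the separate, relaxed molecules of the two sides at ωB97M-V/def2-TZVP//B3LYP-D3(BJ)/def2-SVP in the gas phase. The blind forecast of 18.0 kcal/mol for the reaction energy in electronic energy between the separate, relaxed molecules of the two sides at ωB97M-V/def2-TZVP//B3LYP-D3(BJ)/def2-SVP in the gas phase lies 9.1 kcal/mol under the calculated value.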